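Can you walk me through this step: `C=C/[CH:1]=[N+:3](\C)[CH2-:6].CS[C:7]#[C:4]C>>C=C[C@H:1]1[N:3](C)[CH2:6][C:7](SC)=[C:4]1C`?

Gladly, and we start with the drawing alone. The first partner is `C=C/[CH:1]=[N+:3](\C)[CH2-:6]`. Its atom C1 carries one hydrogen and a vinyl group, and it is doubly bonded to N3. N3 bears a methyl group and the formal positive charge. N3 is also joined to C6, a methylene end that bears the formal negative charge. So C1, N3 and C6 make a chain of three atoms with the nitrogen in the middle.

The second partner is `CS[C:7]#[C:4]C`, in which C4 and C7 are joined by a triple bond. C7 carries the methylthio group, and C4 carries a methyl group.

Now read the right-hand side of the reaction. C1 is joined to C4, and C6 is joined to C7. The carbons C1 and C6 are the two ends of the chain, and C4 and C7 are the two alkyne carbons, so each end of the chain meets one alkyne carbon. Two bonds form, C1-C4 and C6-C7. C1-N3 drops to a single bond, and C4-C7 is drawn as a double bond in the product. The vinyl group stays on C1, the methylthio group on C7 and the methyl group on C4. The drawn product holds a five-membered ring with one nitrogen atom, and neither formal charge remains in it.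

As drawn, from left to right, this step is a 1,3-dipolar cycloaddition of an azomethine ylide to an alkyne.

A word on convention comes next: the setting, unless another is named: electronic energy, B3LYP-D3(BJ)/def2-SVP, the gas phase; a barrier is measured from the complex of the two partners. In the same way, the bond orders are of Wiberg's kind, in the IAO basis.

Now to the path. Take C1-C4 and C6-C7 as the two bonds to watch. The point at 1% of the stretch of the path in which the bonds change has an electronic energy at B3LYP-D3(BJ)/def2-SVP in the gas phase of 2.8 kcal/mol above the complex of the two partners, with 2.86 Å for C1-C4 (bond order 0.06), 2.77 Å for C6-C7 (0.06).

Where does the transition state lie? The transition state comes at 29% of the stretch of the path in which the bonds change.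

What do C1-C4 and C6-C7 look like at that point? The point at 29% of the stretch of the path in which the bonds change has an electronic energy at B3LYP-D3(BJ)/def2-SVP in the gas phase of 4.9 kcal/mol above the complex of the two partners, with 2.56 Å for C1-C4 (bond order 0.18), 2.39 Å for C6-C7 (0.23).

How high is the transition state? The climb comes out as a barrier of 4.9 kcal/mol at B3LYP-D3(BJ)/def2-SVP in the gas phase, in electronic energy, above the complex of the two partners. Beside it stands a barrier of 5.2 kcal/mol at ωB97M-V/def2-TZVP//B3LYP-D3(BJ)/def2-SVP in the gas phase, in electronic energy, above the complex of the two partners.

How far have the bond changes come there? Judged by how far the bond changes have come at the transition state, 20% on average (under 40% early, over 60% late), the transition state is early; the per cent of the stretch says where it lies on the way, which is another measure. Along the path the bonds change in one stage.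

Turn once more to C1-C4 and C6-C7, the two bonds that close the ring. The point at 98% of the stretch of the path in which the bonds change has an electronic energy at B3LYP-D3(BJ)/def2-SVP in the gas phase of 47.4 kcal/mol below the complex of the two partners, with 1.63 Å for C1-C4 (bond order 0.91), 1.55 Å for C6-C7 (0.96). At 98% of that stretch the path is not yet at its end: the energy there lies 20.2 kcal/mol above the minimum at the product end of the path. The calculation gives a reaction energy of -67.6 kcal/mol at B3LYP-D3(BJ)/def2-SVP in the gas phase, in electronic energy, between the minima at the two ends of the path.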